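As drawn, the reacting carbon of `COC(=O)Oc1cccc(C#[N+][S-])c1` sits directly on a benzene ring, and one of the two alkene carbons of `C=CC` carries a methyl group: `COC(=O)Oc1cccc([C:1]#[N+:9][S-:3])c1.C[CH:6]=[CH2:5]>>COC(=O)Oc1cccc([C:1]2=[N:9][S:3][CH2:5][C@H:6]2C)c1`. The step drawn here, read from left to right, is a 1,3-dipolar cycloaddition of a nitrile sulfide to an alkene.

The nitrile sulfide unit is a chain of three atoms: C1, N9 and S3. C1 is bonded to a carbon of the benzene ring and joined to N9 by a triple bond. N9 carries a formal plus charge and S3 a formal minus charge, and S3 is the end of the chain, with no other bond drawn to it. The benzene ring has a second substituent, a methyl carbonate group, attached through oxygen and meta to C1. This group is bonded to none of the reacting atoms.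

The two alkene carbons of propene are not alike. C5 is the terminal methylene end, with two hydrogens, and C6 bears one hydrogen and the methyl group.

Two bonds form. C1-C6 joins the nitrile sulfide carbon to the methyl-bearing alkene carbon, and S3-C5 joins sulfur to the methylene end. C6-C5 drops to a single bond. C1-N9, a triple bond on the left, is drawn as a double bond on the right. No bond is drawn as breaking.

New on the right is a five-membered ring of C1, N9, S3, C5 and C6, with no formal charges left. C6 is now a stereocentre, drawn in one configuration, and the ring carries the aryl group on C1 and the methyl group on C6.

Both barriers are electronic energies in the gas phase, counted from the separated molecules, on geometries from B3LYP-D3(BJ)/def2-SVP. This step's barrier reads 5.2 kcal/mol at B3LYP-D3(BJ)/def2-SVP and 7.7 kcal/mol at B3LYP-D3(BJ)/def2-TZVP, a move by +2.5 kcal/mol. In its class, 453 steps computed alike, the same change comes to +3.0 kcal/mol in the median and to between +2.2 kcal/mol and +4.1 kcal/mol in eight of ten: this step lies inside that span. In eight of ten or more of these steps the class's median, added to the barrier at B3LYP-D3(BJ)/def2-SVP, gave the barrier at B3LYP-D3(BJ)/def2-TZVP to within 1.1 kcal/mol: on a next step of the class computed alike allow for that much. This step's own sum, 8.2 kcal/mol, misses its barrier at B3LYP-D3(BJ)/def2-TZVP by 0.5 kcal/mol: within the allowance.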